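`[H]/N=[C:7](/C)[CH:2]=C.CC[OH:5]`

Which of the bonds H5-C2, O5-C7, O5-H5 and C7-C2 have to be made, and which broken, in `[H]/N=[C:7](/C)[CH:2]=C.CC[OH:5]>>[H]/N=[C:7](/C)[O:5]CC.C=[CH2:2]`? This step is classed by the bonds that change in it: a carbon-hydrogen bond forms, a carbon-oxygen bond forms, a carbon-carbon bond breaks and a hydrogen-oxygen bond breaks; the other members are steps that start from two molecules, taken from a public data set and computed anew, that share this pattern. Membership goes by the changing bonds and by which of them share an atom, not by what else the molecules bear; the largest member has 10 non-hydrogen atoms.

What are the two molecules? `[H]/N=[C:7](/C)[CH:2]=C` is an imine: C7 carries a doubly bonded nitrogen with its hydrogen, a methyl group and a vinyl group, and C2 is the inner carbon of that vinyl group, bearing one hydrogen and a double bond to a terminal methylene carbon. `CC[OH:5]` is ethanol, in which O5 bears an ethyl group and H5.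

Which atoms exchange partners? At one end of the exchange, O5-H5 breaks and H5-C2 forms, and H5 moves from oxygen to carbon. At the other end, C7-C2 breaks and O5-C7 forms, and C7 trades its vinyl carbon for the oxygen.

What shape do the reacting atoms take at the saddle point? There H5, C2, C7 and O5 form a ring of four atoms.

What is new in the products? In `[H]/N=[C:7](/C)[O:5]CC` C7 now bears O5 with its ethyl group, and the second product, `C=[CH2:2]`, is ethene, with H5 new on C2.

Geometries from B3LYP-D3(BJ)/def2-SVP; on them electronic energies in the gas phase, barriers from the separated molecules.

The barrier of this step: 81.2 kcal/mol at M06-2X/def2-TZVP; 80.4 kcal/mol at ωB97M-V/def2-TZVP; the move, -0.8 kcal/mol. The 69 steps of its class computed alike show -0.3 kcal/mol in the median for that change, eight of ten between -1.3 kcal/mol and +0.2 kcal/mol: this step lies inside that span. In the median the class hardly moves, by -0.3 kcal/mol: what matters is the allowance; what carries over to a next step computed alike is the barrier at M06-2X/def2-TZVP plus the class's median, with an allowance of 1.0 kcal/mol, as an estimate of the barrier at ωB97M-V/def2-TZVP: the sum lay that near in eight of ten or more of the steps counted. This step's own barriers, 81.2 kcal/mol at M06-2X/def2-TZVP and 80.4 kcal/mol at ωB97M-V/def2-TZVP, differ by 0.8 kcal/mol; the class's median added gives a sum of 80.9 kcal/mol, 0.5 kcal/mol away: within the allowance. This step is one of the 69 steps counted.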